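I start with what is drawn. The reactant is `COC/[CH:6]=[CH:5]\[O:3][CH2:4][CH:2]=[CH2:9]`. O3 links the vinyl carbon C5 to the allylic carbon C4. C6 carries a methoxymethyl group, drawn on the same side of the double bond as O3. The allyl part, C4, C2 and C9, carries only hydrogens. The product is `COC[C@H:6]([CH2:9][CH:2]=[CH2:4])[CH:5]=[O:3]`.

Next, the bonds. C6-C9 forms. O3-C4 breaks. C5-O3 rises to a double bond, and C4-C2 rises to a double bond. C6-C5 drops to a single bond, and C2-C9 drops to a single bond. The reacting atoms form a ring of six atoms at the saddle point, and its shape is a boat.

How high should the climb be? The forecaster reasoned that the methoxymethyl group cannot conjugate with the coming carbonyl group, so that it should leave the electronic side of the barrier almost alone. The forecaster thought that the boat pays for the eclipsing of its two three-atom fragments. It would therefore expect a barrier some way above that of an unsubstituted chair.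

And the energy of reaction? The forecaster argued that a carbon-carbon pi bond and a carbon-oxygen sigma bond are traded for a strong carbonyl pi bond and a new carbon-carbon sigma bond. It expected a clear release of energy, whatever shape the saddle point has.

Now I need a convention: barriers are counted from the reactant at its lowest located minimum; unless something else is named they are given in electronic energy, in the gas phase, at ωB97M-V/def2-TZVP//B3LYP-D3(BJ)/def2-SVP. For the boat saddle point I then get a barrier in electronic energy above the reactant at its lowest located minimum at ωB97M-V/def2-TZVP//B3LYP-D3(BJ)/def2-SVP in the gas phase that comes to 36.3 kcal/mol. On the height of the climb, the blind forecast of 34.0 kcal/mol for the barrier in electronic energy above the reactant at its lowest located minimum at ωB97M-V/def2-TZVP//B3LYP-D3(BJ)/def2-SVP in the gas phase was 2.3 kcal/mol too low. The two sides of the step are separated by a reaction energy of -19.6 kcal/mol in electronic energy between the separate, relaxed molecules of the two sides at ωB97M-V/def2-TZVP//B3LYP-D3(BJ)/def2-SVP in the gas phase. The blind forecast of -19.0 kcal/mol for the reaction energy in electronic energy between the separate, relaxed molecules of the two sides at ωB97M-V/def2-TZVP//B3LYP-D3(BJ)/def2-SVP in the gas phase was 0.6 kcal/mol too high, which counts as a hit.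

I change the starting point of the count. The same saddle point then has a barrier in electronic energy above the minimum at the reactant end of the path at ωB97M-V/def2-TZVP//B3LYP-D3(BJ)/def2-SVP in the gas phase that comes to 33.3 kcal/mol.

I change the level and keep the geometries: with the saddle point and the minima on both sides kept as optimised at B3LYP-D3(BJ)/def2-SVP, the barrier in electronic energy above the reactant at its lowest located minimum in the gas phase comes to 28.4 kcal/mol at B3LYP-D3(BJ)/def2-SVP, 27.4 kcal/mol at B3LYP-D3(BJ)/6-31G(d), 37.1 kcal/mol at M06-2X/def2-TZVP, 32.4 kcal/mol at PBE0-D3(BJ)/def2-TZVP and 36.3 kcal/mol at ωB97M-V/def2-TZVP. For one of the shifts, in electronic energy in the gas phase, the change from B3LYP-D3(BJ)/def2-SVP to M06-2X/def2-TZVP//B3LYP-D3(BJ)/def2-SVP raises the barrier, counted from the reactant at its lowest located minimum, by 8.7 kcal/mol. For another, in electronic energy in the gas phase, the change from B3LYP-D3(BJ)/def2-SVP to PBE0-D3(BJ)/def2-TZVP//B3LYP-D3(BJ)/def2-SVP raises the barrier, counted from the reactant at its lowest located minimum, by 3.9 kcal/mol.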